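In `CN(C)[c:8]1[n:7][n:5][cH:11][n:1][n:9]1` a dimethylamino group sits on C8 of the six-membered ring and a hydrogen sits on C11, across the ring from it; the other four ring atoms are nitrogens. In `C[CH:3]=[CH2:6]` a methyl group sits on C3, and C6 is a methylene end. The change under discussion is `CN(C)[c:8]1[n:7][n:5][cH:11][n:1][n:9]1.C[CH:3]=[CH2:6]>>CN(C)[C@:8]12[N:7]=[N:5][C@H:11]([N:1]=[N:9]1)[CH2:6][C@@H:3]2C`.

As drawn, from left to right, this step is a Diels-Alder reaction of an azine with an alkene or allene.

Two bonds form. C8-C3 joins the ring carbon that bears the dimethylamino group to the alkene carbon that bears the methyl group, and C11-C6 joins the ring carbon that bears the hydrogen to the methylene end. In the drawn product, C3-C6 drops to a single bond, while N7-N5 and N9-N1 each rise to a double bond.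

The saddle point and the minima on both sides were optimised at B3LYP-D3(BJ)/def2-SVP; every other level named below is a single point on those geometries. Two questions are open. How high is the barrier to this change at each level, and how far does each value lie from that of the geometry's own level? The discussion concerns this one saddle point and passes no judgement between the levels.

The level is B3LYP-D3(BJ)/def2-SVP in the gas phase, the energies are given in electronic energy and a barrier is counted from the separated molecules, unless something else is named. The reference value for this case is a barrier of 14.9 kcal/mol at B3LYP-D3(BJ)/def2-SVP in the gas phase, in electronic energy, above the separated molecules. The calculation with the first single point comes to a barrier of 23.6 kcal/mol at B3LYP/6-31G(d)//B3LYP-D3(BJ)/def2-SVP in the gas phase, in electronic energy, above the separated molecules. The next entry is a barrier of 14.7 kcal/mol at M06-2X/6-311+G(d,p)//B3LYP-D3(BJ)/def2-SVP in the gas phase, in electronic energy, above the separated molecules. For the third single point the calculation yields a barrier of 13.6 kcal/mol at PBE0-D3(BJ)/def2-TZVP//B3LYP-D3(BJ)/def2-SVP in the gas phase, in electronic energy, above the separated molecules. Two single points share a functional and differ in basis set. One of them comes to a barrier of 16.9 kcal/mol at ωB97X-D/def2-SVP//B3LYP-D3(BJ)/def2-SVP in the gas phase, in electronic energy, above the separated molecules. The other comes to a barrier of 19.9 kcal/mol at ωB97X-D/def2-TZVP//B3LYP-D3(BJ)/def2-SVP in the gas phase, in electronic energy, above the separated molecules.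

Now the reaction energies, in the same sequence. The reference here is a reaction energy of -9.8 kcal/mol at B3LYP-D3(BJ)/def2-SVP in the gas phase, in electronic energy, between the separate, relaxed molecules of the two sides. The first single point provides a reaction energy of -2.6 kcal/mol at B3LYP/6-31G(d)//B3LYP-D3(BJ)/def2-SVP in the gas phase, in electronic energy, between the separate, relaxed molecules of the two sides. The next entry is a reaction energy of -17.5 kcal/mol at M06-2X/6-311+G(d,p)//B3LYP-D3(BJ)/def2-SVP in the gas phase, in electronic energy, between the separate, relaxed molecules of the two sides. The third single point provides a reaction energy of -16.4 kcal/mol at PBE0-D3(BJ)/def2-TZVP//B3LYP-D3(BJ)/def2-SVP in the gas phase, in electronic energy, between the separate, relaxed molecules of the two sides. The pair with the shared functional provides a reaction energy of -15.8 kcal/mol at ωB97X-D/def2-SVP//B3LYP-D3(BJ)/def2-SVP in the gas phase, in electronic energy, between the separate, relaxed molecules of the two sides and a reaction energy of -13.0 kcal/mol at ωB97X-D/def2-TZVP//B3LYP-D3(BJ)/def2-SVP in the gas phase, in electronic energy, between the separate, relaxed molecules of the two sides.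

That leaves the second question, which concerns the barrier alone and is taken in the order used above. For the first single point, in electronic energy in the gas phase, the change from B3LYP-D3(BJ)/def2-SVP to B3LYP/6-31G(d)//B3LYP-D3(BJ)/def2-SVP raises the barrier, counted from the separated molecules, by 8.7 kcal/mol. For the next, in electronic energy in the gas phase, the change from B3LYP-D3(BJ)/def2-SVP to M06-2X/6-311+G(d,p)//B3LYP-D3(BJ)/def2-SVP moves the barrier, counted from the separated molecules, by 0.2 kcal/mol: the two values count as about the same. For the third, in electronic energy in the gas phase, the change from B3LYP-D3(BJ)/def2-SVP to PBE0-D3(BJ)/def2-TZVP//B3LYP-D3(BJ)/def2-SVP lowers the barrier, counted from the separated molecules, by 1.3 kcal/mol. Turning to the pair with the shared functional, in electronic energy in the gas phase, the change from B3LYP-D3(BJ)/def2-SVP to ωB97X-D/def2-SVP//B3LYP-D3(BJ)/def2-SVP raises the barrier, counted from the separated molecules, by 2.0 kcal/mol. For its second member, in electronic energy in the gas phase, the change from B3LYP-D3(BJ)/def2-SVP to ωB97X-D/def2-TZVP//B3LYP-D3(BJ)/def2-SVP raises the barrier, counted from the separated molecules, by 5.0 kcal/mol.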